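`C[C:4]#[N+:2][N-:1]/[C:8](C)=[N:5]/C1CCCC1`

A methyl group sits on C4, a second methyl group sits on C8, and a cyclopentyl group sits on N5 in the step `C[C:4]#[N+:2][N-:1]/[C:8](C)=[N:5]/C1CCCC1>>C[c:4]1[n:2][n:1][c:8](C)[n:5]1C1CCCC1`. The step drawn here, read from left to right, is a ring closure of an N-imidoyl nitrile imine to a 4H-1,2,4-triazole.

What is the reactant? It is an open chain of five reacting atoms: C4, N2, N1, C8 and N5. C4 is joined to N2 by a triple bond, N2 bears a formal positive charge and N1 a formal negative charge. N1 is joined to C8 by a single bond, and C8 carries a double bond to N5.

What is the product? It is a neutral five-membered ring of three nitrogen atoms and two carbon atoms, with no formal charge left on N1 or N2.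

Which bonds change? One bond forms: C4-N5 closes the ring between the two ends of the chain. Written with localised bonds, the ring has a double bond at C4-N2, where the reactant has a triple bond. C8-N5 drops to a single bond, and N1-C8 rises to a double bond.

What does N5 hold in the product? It holds three single bonds, to C4, to C8 and to the ring carbon of the cyclopentyl group.

A barrier is counted from the reactant at its lowest located minimum; the barriers told here are electronic energies, all at B3LYP-D3(BJ)/def2-SVP; nothing was optimised in a solvent model: the gas-phase geometries are kept, and the energy in such a model is computed on them as they are. The barrier of this step is 4.9 kcal/mol in the gas phase, 5.3 kcal/mol in a conductor-like polarizable continuum model of acetonitrile; that makes a shift of +0.4 kcal/mol. Looking at all 44 counted steps of this class, a median shift of +0.9 kcal/mol is found, and a span of +0.3 kcal/mol to +1.4 kcal/mol for eight of ten; this step, itself counted, lies within that span. Turning to a further step of this class, its barrier in the gas phase plus 0.9 kcal/mol stands for the one in the conductor-like model of acetonitrile, in most cases within 0.6 kcal/mol, the farthest that the span runs from its median; the margin speaks of the shift alone and leaves open whether the continuum model is right; the margin of this class is larger than half of its median shift (0.6 kcal/mol against 0.9 kcal/mol): in eight of ten counted steps the barrier shifts the same way, by +0.3 kcal/mol at one end and +1.4 kcal/mol at the other. This step's barrier by the rule is 4.9 kcal/mol plus 0.9 kcal/mol, which is 5.8 kcal/mol; the barrier computed in the conductor-like model of acetonitrile is 5.3 kcal/mol, and that leaves 0.5 kcal/mol, inside the margin; had nothing been added, only 0.4 kcal/mol would lie between the two: this step is served better without the rule.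

How often such an estimate holds was counted on some computed cases of the class; for further cases it may hold less often.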